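Start with the drawing of `C[C:2](=[O:3])[SiH2:6]c1ccc(C)cc1`. Si6 carries two hydrogens and a 4-methylphenyl group, and it sits directly on the carbonyl carbon C2. That carbon also bears a methyl group and a double bond to O3. The step as drawn is `Cc1ccc([SiH2:6][C:2](C)=[O:3])cc1>>Cc1ccc([SiH2:6][O:3][C:2]C)cc1`. Silicon moves from carbon to oxygen: the Si6-O3 bond forms and the Si6-C2 bond breaks. The C2-O3 bond drops to a single bond. C2 ends up bonded to its methyl group and O3, as in `C[C]O[SiH2]c1ccc(C)cc1`.

All eight members make this same move, and the one thing that changes is the group on Si6. That group is bonded directly to the silicon that travels. In the methyl member, `C[SiH2:6][C:2](C)=[O:3]`, the atom on Si6 is a saturated carbon. In the other seven it is a ring carbon, and the ring carries a substituent on the atom across from silicon, as in the 4-nitrophenyl member, `CC(=O)[SiH2]c1ccc([N+](=O)[O-])cc1`. Three of these rings bear a halogen: the 4-chlorophenyl, 4-fluorophenyl and 4-bromophenyl members. The 4-methylphenyl and 4-methoxyphenyl members bear a methyl and a methoxy group. The 4-cyanophenyl and 4-nitrophenyl members bear a cyano and a nitro group.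

The forecaster reasoned that the oxygen would have to reach in and build its bond to silicon while the old bond to carbon was still partly there. It expected that a more electrophilic silicon would ease this. The forecaster argued that the ranking would come down to how well the group on Si6 would accept electron density from silicon. An aryl group should do this better than a methyl group, and the methyl member should therefore have the highest barrier. Among the rings, a substituent that withdraws electrons should lower the barrier and one that donates should raise it. The forecaster expected that the nitro group would give the lowest barrier, with the cyano group next. It reasoned that bromine should stand just ahead of chlorine. It thought that fluorine would come behind both because its lone pairs would partly cancel its inductive pull. The 4-methylphenyl member should come next, and the 4-methoxyphenyl member should have the highest barrier among the rings.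

Now for the barriers: barriers are counted from the minimum at the reactant end of the path; unless something else is named they are given in electronic energy, in the gas phase, at ωB97M-V/def2-TZVP//B3LYP-D3(BJ)/def2-SVP. The blind forecast that the barriers would rise in the order the 4-nitrophenyl member, the 4-cyanophenyl member, the 4-bromophenyl member, the 4-chlorophenyl member, the 4-fluorophenyl member, the 4-methylphenyl member, the 4-methoxyphenyl member and the methyl member holds as far as the calculation tells them apart: in rising order of the barrier in electronic energy above the minimum at the reactant end of the path at ωB97M-V/def2-TZVP//B3LYP-D3(BJ)/def2-SVP in the gas phase: the 4-cyanophenyl member, 26.4 kcal/mol, and the 4-bromophenyl member, 26.8 kcal/mol, and the 4-fluorophenyl member, 26.8 kcal/mol, and the 4-nitrophenyl member, 26.9 kcal/mol, and the 4-chlorophenyl member, 27.1 kcal/mol, and the 4-methoxyphenyl member, 27.4 kcal/mol, and the 4-methylphenyl member, 27.4 kcal/mol, about the same; the methyl member, 29.5 kcal/mol. The calculation finds a range of 3.1 kcal/mol between the lowest and the highest value of the barrier in electronic energy above the minimum at the reactant end of the path at ωB97M-V/def2-TZVP//B3LYP-D3(BJ)/def2-SVP in the gas phase in the series.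

What does the whole shift cost, from starting material to product? In rising order of the reaction energy in electronic energy between the minima at the two ends of the path at ωB97M-V/def2-TZVP//B3LYP-D3(BJ)/def2-SVP in the gas phase: the 4-fluorophenyl member, 25.5 kcal/mol, and the 4-cyanophenyl member, 25.6 kcal/mol, and the 4-bromophenyl member, 25.7 kcal/mol, and the 4-methoxyphenyl member, 25.7 kcal/mol, and the 4-chlorophenyl member, 25.9 kcal/mol, and the 4-methylphenyl member, 26.0 kcal/mol, and the 4-nitrophenyl member, 26.2 kcal/mol, and the methyl member, 26.3 kcal/mol, about the same.

Now the transition state. Charges are IAO charges and bond orders are Wiberg bond orders in the IAO basis, at B3LYP-D3(BJ)/def2-SVP. How far have the bonds come there? On average the two forming and breaking bonds stand at 56% of their change in bond order at the transition state of the methyl member, and the transition state of the methyl member is central. On average the two forming and breaking bonds stand at 61% of their change in bond order at the transition state of the 4-methoxyphenyl member, and on average the two forming and breaking bonds stand at 62% of their change in bond order at the transition state of the 4-methylphenyl member. On average the two forming and breaking bonds stand at 63% of their change in bond order at the transition state of the 4-fluorophenyl member, and on average the two forming and breaking bonds stand at 64% of their change in bond order at the transition state of the 4-chlorophenyl member. On average the two forming and breaking bonds stand at 64% of their change in bond order at the transition state of the 4-bromophenyl member, and on average the two forming and breaking bonds stand at 66% of their change in bond order at the transition state of the 4-cyanophenyl member. On average the two forming and breaking bonds stand at 67% of their change in bond order at the transition state of the 4-nitrophenyl member, and the transition state of the 4-nitrophenyl member is late.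

How evenly do the two bonds change? The transition states show a synchronicity of 0.89 at the transition state of the methyl member, a synchronicity of 0.89 at the transition state of the 4-methoxyphenyl member and a synchronicity of 0.91 at the transition state of the 4-nitrophenyl member.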